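I read the acetyl reaction as drawn: `N#Cc1cccc([N:7]=[N+:1]=[N-:3])c1.CC(=O)[C:8](C)=[CH2:9]>>CC(=O)[C@@:8]1(C)[N:7](c2cccc(C#N)c2)[N:1]=[N:3][CH2:9]1`. C8 carries a methyl group and the acetyl group. C9 is a bare methylene end, double-bonded to C8. N7 is the azide nitrogen that bears the aryl ring, and that ring has a cyano group at its meta position. N3 is the terminal azide nitrogen. I see two bonds to form: N7-C8 and N3-C9. A ring of five atoms closes, with N1 between N7 and N3. C8-C9 drops to a single bond, and so does N1-N7.

Now the one change. The alkene partner of the second member is `[CH2:9]=[C:8](C)OC`. There a methoxy group stands on C8 where the acetyl group stood. The aryl azide is unchanged, and C8 keeps its methyl group. The varied group sits directly on an atom that gains a bond: C8.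

The forecaster reasoned that the cyano group would drain electron density from the azide. It reasoned that the methoxy oxygen would push electron density onto C9. That flow from alkene to azide should make a matched pair. The forecaster thought the acetyl group would deplete C9. The forecaster judged that both partners would then act as acceptors. The forecaster concluded that the methoxy member would have the clearly lower barrier.

Unless something else is named, barriers are counted from the separated molecules and given in electronic energy, in the gas phase, at ωB97M-V/def2-TZVP//B3LYP-D3(BJ)/def2-SVP. The blind forecast that the methoxy member would have the lower barrier does not hold: the barrier in electronic energy above the separated molecules at ωB97M-V/def2-TZVP//B3LYP-D3(BJ)/def2-SVP in the gas phase for the methoxy member, 18.3 kcal/mol, is higher than that for the acetyl member, 16.2 kcal/mol. In the calculation, the barrier in electronic energy above the separated molecules at ωB97M-V/def2-TZVP//B3LYP-D3(BJ)/def2-SVP in the gas phase of the methoxy member lies 2.1 kcal/mol above that of the acetyl member. On the size of the gap, the blind forecast of 4.0 kcal/mol for the gap by which the methoxy member would lie below the other, both barriers taken in electronic energy above the separated molecules at ωB97M-V/def2-TZVP//B3LYP-D3(BJ)/def2-SVP in the gas phase, came out 6.1 kcal/mol too large. Beside these stands a second pair of barriers. The barrier in electronic energy above the separated molecules at B3LYP-D3(BJ)/def2-SVP in the gas phase for the acetyl member, 9.3 kcal/mol, is lower than that for the methoxy member, 10.8 kcal/mol.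

Next I go to the two transition states, one bond at a time. By bond order is meant the Wiberg bond order in the IAO basis, by charge the IAO charge, at B3LYP-D3(BJ)/def2-SVP. C8 carries the varied group. I take N7-C8 now. At the optimised structures, the share of its change in bond order that N7-C8 has made at the transition state of the methoxy member, 21%, is smaller than that at the transition state of the acetyl member, 28%. Then comes N3-C9, at the methylene end, with N3 as its nitrogen. The two members are about the same in the share of its change in bond order that N3-C9 has made and the charge on N3, all at the transition state. I set each member's two bonds side by side. At the transition state of the acetyl member, N3-C9 is further along than N7-C8, and at the transition state of the methoxy member, N3-C9 is further along than N7-C8. Where does that place the saddle point on the path? The transition state is early in both members. And where does the step end? The reaction energy in electronic energy between the separate, relaxed molecules of the two sides at ωB97M-V/def2-TZVP//B3LYP-D3(BJ)/def2-SVP in the gas phase for the methoxy member, -31.1 kcal/mol, is lower than that for the acetyl member, -29.4 kcal/mol.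

Now the charges, atom by atom, with the two members side by side. I begin at C8, the carbon that bears the varied group. The charge on C8 at the transition state of the methoxy member, 0.28 e, is more positive than that at the transition state of the acetyl member, 0.02 e. I move to C9, the methylene end. The charge on C9 at the transition state of the methoxy member, -0.35 e, is more negative than that at the transition state of the acetyl member, -0.26 e. That leaves N7, the nitrogen bearing the aryl ring. The charge on N7 at the transition state of the methoxy member, -0.25 e, is more negative than that at the transition state of the acetyl member, -0.19 e. Does the charge on N7 at the transition state go along with the barrier? In this pair the lower barrier in electronic energy above the separated molecules at ωB97M-V/def2-TZVP//B3LYP-D3(BJ)/def2-SVP in the gas phase goes with the less negative charge on N7 at the transition state.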